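Look at the reaction as drawn for the trifluoromethyl member: `C[C:6](=[O:2])[C:1](C(F)(F)F)=[C:9]=[O:5].[CH:3]#[CH:10]>>C[c:6]1[o:2][cH:3][cH:10][c:9](=[O:5])[c:1]1C(F)(F)F`. What sits on the reacting atoms? C6 carries a methyl group and the carbonyl oxygen O2, C9 carries the ketene oxygen O5, and C1 between them carries the trifluoromethyl group. The partner, `[CH:3]#[CH:10]`, has nothing on C3 and C10 but one hydrogen each. Two bonds form, O2-C3 and C9-C10, and the product `Cc1occc(=O)c1C(F)(F)F` has a six-membered ring.

Now make the one change. The ethyl member starts from `CC[C:1](=[C:9]=[O:5])[C:6](C)=[O:2]`, with an ethyl group on C1 and everything else as before. Where does that change sit? C1 forms no new bond of its own, and you will find it joined directly to C9, one of the two atoms that do.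

What could you reason from the structures alone? The forecaster reasoned that acetylene was a poor partner with no activating group. It argued that the pairing would depend on how electrophilic the ketene unit was. A trifluoromethyl group on C1 should pull electron density through the sigma framework and should make C9 more electrophilic. An ethyl group should act as a weak donor and should make C9 a little less electrophilic. The forecaster expected the trifluoromethyl member to have the lower barrier and guessed at the gap between the two.

Barriers are counted from the separated molecules; unless something else is named they are given in electronic energy, in the gas phase, at ωB97M-V/def2-TZVP//B3LYP-D3(BJ)/def2-SVP. The blind forecast that the trifluoromethyl member would have the lower barrier holds: the barrier in electronic energy above the separated molecules at ωB97M-V/def2-TZVP//B3LYP-D3(BJ)/def2-SVP in the gas phase for the trifluoromethyl member, 22.4 kcal/mol, is lower than that for the ethyl member, 25.0 kcal/mol. Set side by side, the barrier in electronic energy above the separated molecules at ωB97M-V/def2-TZVP//B3LYP-D3(BJ)/def2-SVP in the gas phase of the ethyl member lies 2.6 kcal/mol above that of the trifluoromethyl member. As for the size of that gap, the blind forecast of 2.5 kcal/mol for the gap by which the trifluoromethyl member would lie below the other, both barriers taken in electronic energy above the separated molecules at ωB97M-V/def2-TZVP//B3LYP-D3(BJ)/def2-SVP in the gas phase, came out 0.1 kcal/mol too small, which counts as a hit.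

Now go to the transition states. Which bonds do you ask about? C9-C10 closes on the carbon next to C1, and O2-C3 closes at the other end of the chain. Bond orders are Wiberg bond orders in the IAO basis, at B3LYP-D3(BJ)/def2-SVP. At the transition state of the trifluoromethyl member, C9-C10 is further along than O2-C3. What happens when you lay the two members over each other? The two members are about the same in the O2-C3 distance, the C9-C10 distance, the share of its change in bond order that O2-C3 has made and the share of its change in bond order that C9-C10 has made, all at the transition state. And where on the path does that point stand? The transition state is early in both members.

Where does the step end? The reaction energy in electronic energy between the separate, relaxed molecules of the two sides at ωB97M-V/def2-TZVP//B3LYP-D3(BJ)/def2-SVP in the gas phase for the ethyl member, -59.3 kcal/mol, is lower than that for the trifluoromethyl member, -56.4 kcal/mol.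

And the two barriers at the level of the geometries? The barrier in electronic energy above the separated molecules at B3LYP-D3(BJ)/def2-SVP in the gas phase for the ethyl member, 18.2 kcal/mol, is higher than that for the trifluoromethyl member, 15.1 kcal/mol.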